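Read the groups off the drawing first: `C/[CH:3]=[CH:8]/[CH:9]=[CH:6]/Cl.CN(C)C(=O)[C:5]#[CH:7]>>CN(C)C(=O)[C:5]1=[CH:7][C@H:3](C)[CH:8]=[CH:9][C@@H:6]1Cl`. C3 carries a methyl group and C6 carries a chlorine, and each of these two carbons is an end of the four-carbon chain C3, C8, C9, C6. On the other partner, C5 carries the dimethylamide group and C7 carries only a hydrogen. The new bonds are C3-C7 and C6-C5. C8-C9 rises to a double bond, while C3-C8 and C9-C6 drop to a single bond. C7-C5 is drawn triple on the left and double on the right. The product as drawn holds a six-membered ring, with the methyl group and the chlorine on its two new stereocentres.

As drawn, from left to right, this step is a Diels-Alder reaction with an alkyne as the dienophile.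

Turning an acyl group about its bond to the alkyne carbon can give more than one saddle point, and only one of them is given here, so its barrier is not shown to be the lowest; a check of eight reactions of amide, aldehyde, trifluoromethyl ketone and diester alkynes (b3lyp-d3bj with def2-svp, up to five starts each) found two to four, the two lowest about the same in height on six, close on two.

How hard should this be? The forecaster reasoned that the methyl group would help only mildly and that the chlorine would withdraw electrons, so the diene should be only modestly nucleophilic. The forecaster thought an amide would be a weaker acceptor than an ester or a ketone because the nitrogen lone pair would compete for the carbonyl. The forecaster expected an alkyne to be somewhat sluggish because its linear carbons would have to bend. Substitution at both diene ends should push the barrier up further.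

The forecaster expected the step to be strongly exothermic. It reasoned that two new sigma bonds and one new pi bond would replace three pi bonds. A linear alkyne carbon would also relax into a ring carbon. Loss of the diene's conjugation would offset a little of this gain.

Now for the numbers: unless something else is named, barriers are counted from the separated molecules and given in electronic energy, in the gas phase, at ωB97M-V/def2-TZVP//B3LYP-D3(BJ)/def2-SVP. The calculation places this step at a barrier that comes to 18.0 kcal/mol above the separated molecules, in electronic energy at ωB97M-V/def2-TZVP//B3LYP-D3(BJ)/def2-SVP in the gas phase. The blind forecast of 25.0 kcal/mol for the barrier in electronic energy above the separated molecules at ωB97M-V/def2-TZVP//B3LYP-D3(BJ)/def2-SVP in the gas phase came out 7.0 kcal/mol too high.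

That is the bare electronic figure, and the kind of energy can be changed while the saddle point stays put. With the zero-point correction, the step shows a barrier that comes to 19.1 kcal/mol above the separated molecules, in electronic energy with zero-point energy at ωB97M-V/def2-TZVP//B3LYP-D3(BJ)/def2-SVP in the gas phase. Enthalpy gives a barrier that comes to 18.5 kcal/mol above the separated molecules, in enthalpy at ωB97M-V/def2-TZVP//B3LYP-D3(BJ)/def2-SVP in the gas phase.

The free energy of activation is the difference in free energy between the saddle point and the starting molecules, for a stated standard state.

The harmonic treatment gives a barrier that comes to 32.7 kcal/mol above the separated molecules, in free energy (harmonic, 1 atm) at ωB97M-V/def2-TZVP//B3LYP-D3(BJ)/def2-SVP in the gas phase. A different handling of the low modes gives a barrier that comes to 33.3 kcal/mol above the separated molecules, in free energy (low modes after Grimme, 1 atm) at ωB97M-V/def2-TZVP//B3LYP-D3(BJ)/def2-SVP in the gas phase. Changing the standard state, the harmonic route gives a barrier that comes to 30.8 kcal/mol above the separated molecules, in free energy (harmonic, 1 M) at ωB97M-V/def2-TZVP//B3LYP-D3(BJ)/def2-SVP in the gas phase. The low-mode route then gives a barrier that comes to 31.4 kcal/mol above the separated molecules, in free energy (low modes after Grimme, 1 M) at ωB97M-V/def2-TZVP//B3LYP-D3(BJ)/def2-SVP in the gas phase.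

Next, keep the structures and change the method. One set of structures, the saddle point and the minima on both sides as optimised at B3LYP-D3(BJ)/def2-SVP, gives a barrier in electronic energy above the separated molecules in the gas phase of 11.1 kcal/mol at B3LYP-D3(BJ)/def2-SVP, 15.6 kcal/mol at M06-2X/6-311+G(d,p), 12.9 kcal/mol at PBE0-D3(BJ)/def2-TZVP, 16.3 kcal/mol at ωB97X-D/def2-SVP and 18.0 kcal/mol at ωB97M-V/def2-TZVP. Taking the geometry's own level as the reference, from B3LYP-D3(BJ)/def2-SVP to M06-2X/6-311+G(d,p)//B3LYP-D3(BJ)/def2-SVP the barrier, counted from the separated molecules, rises by 4.5 kcal/mol; both barriers are in electronic energy in the gas phase. Next, from B3LYP-D3(BJ)/def2-SVP to PBE0-D3(BJ)/def2-TZVP//B3LYP-D3(BJ)/def2-SVP the barrier, counted from the separated molecules, rises by 1.8 kcal/mol; both barriers are in electronic energy in the gas phase. Finally, from B3LYP-D3(BJ)/def2-SVP to ωB97X-D/def2-SVP//B3LYP-D3(BJ)/def2-SVP the barrier, counted from the separated molecules, rises by 5.2 kcal/mol; both barriers are in electronic energy in the gas phase.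

That leaves where the step leads. The path has a -60.1 kcal/mol reaction energy between the minima at the two ends of the path, in electronic energy at ωB97M-V/def2-TZVP//B3LYP-D3(BJ)/def2-SVP in the gas phase. The geometry's own level gives a -59.0 kcal/mol reaction energy between the minima at the two ends of the path, in electronic energy at B3LYP-D3(BJ)/def2-SVP in the gas phase. The relaxed partners show a -64.7 kcal/mol reaction energy between the separate, relaxed molecules of the two sides, in electronic energy at ωB97M-V/def2-TZVP//B3LYP-D3(BJ)/def2-SVP in the gas phase. The blind forecast of -45.0 kcal/mol for the reaction energy in electronic energy between the separate, relaxed molecules of the two sides at ωB97M-V/def2-TZVP//B3LYP-D3(BJ)/def2-SVP in the gas phase came out 19.7 kcal/mol too high.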